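What happens to this ring with the methyl group and the pyridyl ring on it, and how high is the climb?

Let us take it slowly and read the drawing before anything else: `C[C@:1]1(c2cccnc2)[CH:5]=[CH:9][C:8]1=O>>C/[C:1](c1cccnc1)=[CH:5]/[CH:9]=[C:8]=O`. The ring on the left has four atoms. C1 bears a methyl group and a pyridyl ring, and it is bonded to C5 and to C8. C8 is the carbonyl carbon, with its oxygen outside the ring. C5 and C9 each carry one hydrogen, and a double bond joins them.

The step drawn here, read from left to right, is an electrocyclic ring opening of a cyclobutenone to a vinylketene.

Now compare the two sides of the drawing. C8-C1 breaks, and that is the one bond lost. C5-C1 rises to a double bond, C9-C5 drops to a single bond, and C8-C9 rises to a double bond. On the right, C8 has double bonds to both C9 and the oxygen. The methyl group and the pyridyl ring stay on C1.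

Before any numbers, here is how a forecaster reasoned from these structures. It expected one concerted event through a single transition state, with no intermediate on the way. It thought that the pyridyl ring could stabilize partial radical or cationic character at C1. The forecaster expected both groups on C1 to lower the barrier noticeably, the aryl ring above all. It assumed that the energy change between the two ends would be close to neutral, so it concluded that the transition state should be central.

Now to the path, where we need a convention. Unless something else is named, an energy here is an electronic energy at B3LYP-D3(BJ)/def2-SVP in the gas phase, and a barrier is counted from the minimum at the reactant end of the path. The charges are IAO charges and the bond orders are of Wiberg's kind, in the IAO basis.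

Keep your eye on C8-C1, the bond that breaks. At 5% of the stretch of the path in which the bonds change the electronic energy at B3LYP-D3(BJ)/def2-SVP in the gas phase is 5.5 kcal/mol above the minimum at the reactant end of the path, with C8-C1 at 1.64 Å (bond order 0.83).

Where does the transition state lie? The transition state comes at 65% of the stretch of the path in which the bonds change. The blind forecast that the transition state would be central holds: judged by how far the bond change has come at the transition state, 60% (under 40% early, over 60% late), the transition state is central; the per cent of the stretch says where it lies on the way, which is another measure.

How high is the climb to it? The calculation gives a barrier of 28.5 kcal/mol in electronic energy above the minimum at the reactant end of the path at ωB97M-V/def2-TZVP//B3LYP-D3(BJ)/def2-SVP in the gas phase. Alongside it stands a barrier of 24.2 kcal/mol in electronic energy above the minimum at the reactant end of the path at B3LYP-D3(BJ)/def2-SVP in the gas phase. The blind forecast of 27.0 kcal/mol for the barrier in electronic energy above the minimum at the reactant end of the path at B3LYP-D3(BJ)/def2-SVP in the gas phase was 2.8 kcal/mol too high.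

Does the path pause anywhere on the way? The blind forecast that the path would run in one stage holds: the path has a single stage.

Back to C8-C1 once more. At 100% of the stretch of the path in which the bonds change the electronic energy at B3LYP-D3(BJ)/def2-SVP in the gas phase is 13.8 kcal/mol above the minimum at the reactant end of the path, with C8-C1 at 2.45 Å (bond order 0.11). At 100% of that stretch the path is not yet at its end: the energy there lies 21.2 kcal/mol above the minimum at the product end of the path. The step comes out with a -7.4 kcal/mol reaction energy in electronic energy between the minima at the two ends of the path at B3LYP-D3(BJ)/def2-SVP in the gas phase. At this level, that is further downhill than the nearly neutral change that the forecaster assumed.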